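On chloroketene, `O=[C:2]=[CH:9]Cl`, the end carbon C9 carries one chlorine and one hydrogen, and the central carbon C2 carries no group at all, just its oxygen. C2 has two double bonds, one to that oxygen and one to C9. The chlorine is the one substituent on this molecule.

The partner is acetaldehyde, `C[CH:3]=[O:4]`. Its carbonyl carbon C3 carries a methyl group and a hydrogen and has a double bond to the oxygen O4. O4 has no other neighbour.

The whole change is drawn as `O=[C:2]=[CH:9]Cl.C[CH:3]=[O:4]>>C[C@H:3]1[C@H:9](Cl)[C:2](=O)[O:4]1`. Across the arrow, two bonds form: the new bond C9-C3 joins the chlorine-bearing carbon to the carbonyl carbon of acetaldehyde, and the new bond C2-O4 joins the central carbon to the oxygen of acetaldehyde. In the same step, C9-C2 drops to a single bond and C3-O4 drops to a single bond.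

The product, `C[C@@H:3]1[O:4][C:2](=O)[C@H:9]1Cl`, is a four-membered ring of three carbons and one oxygen, a cyclic ester. Going round it, the atoms run C2, C9, C3, O4 and back to C2. C2 keeps its original oxygen as a double-bonded oxygen outside the ring, and O4 is now the ring oxygen. The chlorine stays on C9, which keeps its hydrogen and stands between C2 and C3. The methyl group stays on C3, which keeps its hydrogen and stands between C9 and O4. The chlorine-bearing and methyl-bearing carbons are therefore neighbours in the ring. C9 and C3 each carry four different groups, and each is drawn with a defined configuration.

For this reaction's class there is a card, counted over 30 reactions that we computed ourselves; as drawn, each is a [2+2] cycloaddition of a ketene with a carbonyl compound to a beta-lactone, and each has a path that joins its two ends; all of them pair a monosubstituted ketene with an aliphatic aldehyde, come from parent structures in which the group on the ketene's end carbon and the group on the aldehyde's carbonyl carbon are varied, and have 7 to 9 non-hydrogen atoms in all. At ωB97M-V/def2-TZVP//B3LYP-D3(BJ)/def2-SVP in the gas phase, all energies are electronic; a barrier counts from the separated molecules. The card's barriers have a median of 18.2 kcal/mol; eight of ten lie between 11.7 kcal/mol and 23.1 kcal/mol. The card's test on itself: each member is left out in turn and given the median of the others; the mean absolute error is 3.0 kcal/mol, and 50% of the estimates lie within two kcal/mol. Made without this reaction, the estimate is 18.3 kcal/mol. Computed for this reaction itself, the barrier is 16.8 kcal/mol. Against the card's middle eight tenths this barrier lies inside the span. At 1.5 kcal/mol too high, the estimate's miss is smaller than the card's mean error of 3.0 kcal/mol. At the saddle point, C9-C3 measures 2.32 Å to 2.46 Å in eight of ten of the card's reactions, 2.39 Å by the card's estimate and 2.44 Å in the calculation; C2-O4 measures 1.59 Å to 1.80 Å in eight of ten of the card's reactions, 1.75 Å by the card's estimate and 1.67 Å in the calculation. Judged by how far the bond changes have come, the transition state is early.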